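Problem. Take the rearrangement `C=[C:9]=[C:1](N)[CH:4](C)[C:3](N)=O>>C=[C:9]([C:3](N)=O)/[C:1](N)=[CH:4]\C`, in which the primary amide group changes its place on a carbon chain. How high is the barrier, and what are the C3-C9 and C3-C4 distances at the transition state? As to the convention, barriers are counted from the reactant as the data set optimised it on its own; unless something else is named they are given in electronic energy, in the gas phase, at B3LYP-D3/TZVP. The RGD1 data set reports no path followed from this saddle point at a DFT level; it assigned the saddle point to this reaction with a trained classifier; the energies, at B3LYP-D3/TZVP, are the set's own, and the bond orders and charges are ours, at B3LYP-D3(BJ)/def2-SVP on the set's geometries.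

Solution. Read the reactant as drawn. C3 is the carbonyl carbon of the amide group, and it hangs on C4, a carbon that also carries a methyl group and a hydrogen. C4 is bonded to C1, which bears the amino group, and C1 is doubly bonded to C9, the middle carbon of the allene. In the product the amide carbon sits on C9. Between the two drawings C3-C9 forms and C3-C4 breaks. The double bond is redrawn as well: C1-C4 rises to a double bond, and C1-C9 drops to a single bond. The terminal methylene keeps its double bond to C9, so the product is a diene with the amide on one inner carbon and the amino group on the other.

What kind of transition state does this ask for? C3 leaves C4 and bonds to C9, with C1 between them, so the reacting atoms C3, C4, C1 and C9 form a ring of four.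

Where does the amide carbon stand between its old and its new partner? The calculation places C3-C9 at 1.79 Å and C3-C4 at 1.81 Å at the transition state.

Do the bond orders tell us which of the two bonds has changed further? For what follows, charges are IAO charges and bond orders are Wiberg bond orders in the IAO basis, at B3LYP-D3(BJ)/def2-SVP on the data set's geometries. At the saddle point the calculation finds a C3-C9 bond order of 0.61 at the transition state and a C3-C4 bond order of 0.60. On how much of its change each has made: C3-C9 has made 63% of its change in bond order, and C3-C4 has made 36% of its change in bond order.

How high is the climb for moving a carbon group through a four-membered ring? The calculation gives a 64.4 kcal/mol barrier in electronic energy at B3LYP-D3/TZVP in the gas phase (above the reactant as the data set optimised it on its own).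

What does the trade of an allene for a diene bring in energy? The calculation gives a reaction energy of -14.3 kcal/mol in electronic energy at B3LYP-D3/TZVP in the gas phase (between the molecules of the two sides, each as the data set optimised it on its own).

And the way back? For that direction the calculation gives a reverse barrier of 78.7 kcal/mol in electronic energy at B3LYP-D3/TZVP in the gas phase (above the product as the data set optimised it on its own).

Answer: a barrier of 64.4 kcal/mol in electronic energy at B3LYP-D3/TZVP in the gas phase (above the reactant as the data set optimised it on its own); C3-C9 at 1.79 Å and C3-C4 at 1.81 Å at the transition state.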